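Two bonds concern you in `CC(C)(C)c1cc[c:6]([N+:9]#[C-:8])cc1>>CC(C)(C)c1cc[c:6]([C:8]#[N:9])cc1`: C6-C8 and C6-N9. The step drawn here, read from left to right, is a rearrangement of an isocyanide to a nitrile.

Read the left side with me. What is this molecule? It is a benzene ring of six carbons with two groups on it, standing opposite each other across the ring. One is the tert-butyl group, a quaternary carbon carrying three methyl groups. The other is the isocyano group. Which of its atoms is bonded to the ring? Nitrogen: N9 is bonded to the ring carbon C6, and C8 is the terminal atom, bonded to N9 alone by a triple bond. As drawn, N9 carries a formal plus charge and C8 a formal minus charge.

Now the right side. You see the same ring and the same tert-butyl group in the same position. What is different at C6? It now holds C8, and N9 is the terminal atom, bonded to C8 alone. The new bond is C6-C8. The bond C6-N9 is lost. The formal charges are gone, and the product as drawn is neutral at every atom. Carbon and nitrogen are joined by a triple bond on both sides, so the two atoms stay partners; what differs is which of them is bonded to the ring. This group is now a cyano group.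

What stands at the reacting atoms? Three atoms take part in the bonds that change: C6, C8 and N9. C6 has two ring neighbours, and each of these carries one hydrogen and no other group. The tert-butyl group sits on the ring carbon opposite C6, three ring bonds away from it. C8 and N9 carry no substituent at all. Both bonds that change share the atom C6, and the partners it exchanges belong to one and the same group.

So where, on the path between these two structures, does the saddle point lie, and where does this step stand among others of its class?

At B3LYP-D3(BJ)/def2-SVP in the gas phase: electronic energies, counted from the minimum at the reactant end of the path; a bond's progress is the share made of its change in Wiberg bond order between the path's two ends. This step's barrier is 42.0 kcal/mol and its reaction energy -19.5 kcal/mol. At the saddle point C6-C8 measures 1.63 Å (bond order 0.70) and C6-N9 measures 1.79 Å (bond order 0.44). 62%: so far, on the mean, the two forming and breaking bonds have come at the saddle point; over 195 steps of the class, computed alike, the median is 61%, and the middle eight tenths run from 53% to 62%: this step lies at the upper edge of that span, within a point of its end. Three classes, computed alike and ordered by their median reaction energies, each with that median and, behind it, the median of how far the bonds have come at its saddle points: a diimide reduction of an alkene, 222 steps: -71.4 kcal/mol, 21%; this step's class, 195 steps: -19.3 kcal/mol, 61%; an electrocyclic ring opening of a cyclobutene, 210 steps: -9.5 kcal/mol, 45%. Eight of ten or more of the steps of this step's class keep within 8 points of its median; allow for as much on a next step of the class.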